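`COC(=O)[C:4]1=[CH:7][C@H:9]2C[C@@](C)(C(F)(F)F)[C@@H:2]1[O:6][C:1]2=O`

Note to self on what "the barrier" means in this case. The bonds to be made and broken all sit around C1, C2, O6, C4, C7 and C9, so I start from the drawn reaction: `COC(=O)[C:4]1=[CH:7][C@H:9]2C[C@@](C)(C(F)(F)F)[C@@H:2]1[O:6][C:1]2=O>>COC(=O)[C:4]1=[CH:2][C@](C)(C(F)(F)F)C[CH:9]=[CH:7]1.O=[C:1]=[O:6]`. C9-C1 and C2-O6 break. C9-C7 rises to a double bond, C4-C2 rises to a double bond, and O6-C1 rises to a double bond. C7-C4 drops to a single bond. C4 carries the ester group throughout. C1 and O6 leave as carbon dioxide. What remains is a six-membered ring bearing the ester group, the methyl group and the trifluoromethyl group.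

The step drawn here, read from left to right, is a retro-Diels-Alder loss of carbon dioxide from the bicyclic adduct of a 2-pyrone and an alkene.

How high is the saddle point on the way there? How far does that number move with the kind of energy, with the level, with the medium?

The convention for everything below: the level is ωB97M-V/def2-TZVP//B3LYP-D3(BJ)/def2-SVP in the gas phase and the energies are given in electronic energy, unless something else is named; a barrier is counted from the reactant at its lowest located minimum. The calculation gives a barrier in electronic energy above the reactant at its lowest located minimum at ωB97M-V/def2-TZVP//B3LYP-D3(BJ)/def2-SVP in the gas phase that comes to 39.5 kcal/mol.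

Now the kinds of energy, one at a time. Zero-point energy is the vibrational energy a molecule keeps even in its lowest vibrational state. With that term in, the step has a barrier in electronic energy with zero-point energy above the reactant at its lowest located minimum at ωB97M-V/def2-TZVP//B3LYP-D3(BJ)/def2-SVP in the gas phase that comes to 36.9 kcal/mol. Enthalpy is the next kind, and here the step shows a barrier in enthalpy above the reactant at its lowest located minimum at ωB97M-V/def2-TZVP//B3LYP-D3(BJ)/def2-SVP in the gas phase that comes to 37.3 kcal/mol. Moving on to free energy, I note a barrier in free energy (harmonic, 1 atm) above the reactant at its lowest located minimum at ωB97M-V/def2-TZVP//B3LYP-D3(BJ)/def2-SVP in the gas phase that comes to 36.4 kcal/mol. Changing the treatment of the low modes gives a barrier in free energy (low modes after Grimme, 1 atm) above the reactant at its lowest located minimum at ωB97M-V/def2-TZVP//B3LYP-D3(BJ)/def2-SVP in the gas phase that comes to 36.5 kcal/mol. The standard state is the remaining switch, and the step then carries a barrier in free energy (harmonic, 1 M) above the reactant at its lowest located minimum at ωB97M-V/def2-TZVP//B3LYP-D3(BJ)/def2-SVP in the gas phase that comes to 36.4 kcal/mol, or a barrier in free energy (low modes after Grimme, 1 M) above the reactant at its lowest located minimum at ωB97M-V/def2-TZVP//B3LYP-D3(BJ)/def2-SVP in the gas phase that comes to 36.5 kcal/mol.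

Next, the same structures under other methods. On the geometries optimised at B3LYP-D3(BJ)/def2-SVP, the saddle point's and those of the minima on both sides, the barrier in electronic energy above the reactant at its lowest located minimum in the gas phase comes to 33.2 kcal/mol at B3LYP-D3(BJ)/def2-SVP, 32.4 kcal/mol at B3LYP/6-31G(d), 32.5 kcal/mol at B3LYP-D3(BJ)/6-31G(d), 37.7 kcal/mol at ωB97X-D/def2-TZVP and 39.5 kcal/mol at ωB97M-V/def2-TZVP. Now each entry against the method behind the geometries. One entry first: set against B3LYP-D3(BJ)/def2-SVP, B3LYP/6-31G(d)//B3LYP-D3(BJ)/def2-SVP moves the barrier, counted from the reactant at its lowest located minimum, by 0.8 kcal/mol, which counts as about the same, both in electronic energy in the gas phase. Its neighbour in that list: set against B3LYP-D3(BJ)/def2-SVP, B3LYP-D3(BJ)/6-31G(d)//B3LYP-D3(BJ)/def2-SVP moves the barrier, counted from the reactant at its lowest located minimum, by 0.7 kcal/mol, which counts as about the same, both in electronic energy in the gas phase. And the remaining one: set against B3LYP-D3(BJ)/def2-SVP, ωB97X-D/def2-TZVP//B3LYP-D3(BJ)/def2-SVP raises the barrier, counted from the reactant at its lowest located minimum, by 4.5 kcal/mol, both in electronic energy in the gas phase.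

Solvent comes last, with two continuum treatments for each of two solvents. For the one solvent, going from the gas phase to a conductor-like polarizable continuum model of acetonitrile at B3LYP-D3(BJ)/def2-SVP, in electronic energy, moves the barrier, counted from the reactant at its lowest located minimum, by 0.1 kcal/mol, which counts as about the same, and going from the gas phase to the SMD (solvation model based on density) continuum model of acetonitrile at B3LYP-D3(BJ)/def2-SVP, in electronic energy, moves the barrier, counted from the reactant at its lowest located minimum, by 0.3 kcal/mol, which counts as about the same. For the other, going from the gas phase to a conductor-like polarizable continuum model of toluene at B3LYP-D3(BJ)/def2-SVP, in electronic energy, moves the barrier, counted from the reactant at its lowest located minimum, by 0.1 kcal/mol, which counts as about the same, and going from the gas phase to the SMD (solvation model based on density) continuum model of toluene at B3LYP-D3(BJ)/def2-SVP, in electronic energy, moves the barrier, counted from the reactant at its lowest located minimum, by 0.2 kcal/mol, which counts as about the same.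

Where the step leads is the last entry in these notes. The reaction has a reaction energy in electronic energy between the minima at the two ends of the path at ωB97M-V/def2-TZVP//B3LYP-D3(BJ)/def2-SVP in the gas phase that comes to -5.9 kcal/mol. The step also shows a reaction energy in electronic energy between the minima at the two ends of the path at B3LYP-D3(BJ)/def2-SVP in the gas phase that comes to -7.8 kcal/mol.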